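I start with the drawing and commit to what it shows. The step is `COC(=O)[N:2]=[N+:1]=[N-:3].C[C:9](C1CCC1)=[CH2:7]>>COC(=O)[N:2]1[N:1]=[N:3][CH2:7][C@@:9]1(C)C1CCC1`. N2 carries the methoxycarbonyl group. N1 is the middle nitrogen, and N3 is the free end of the chain. On the alkene, C7 is a bare methylene end. C9 carries a methyl group and a cyclobutyl ring. Two bonds form: N2-C9 and N3-C7. C9-C7 drops to a single bond, and N2-N1 drops to a single bond. The new ring holds N2, N1, N3, C7 and C9, which makes five atoms, and C9 becomes a quaternary carbon.

As drawn, from left to right, this step is a 1,3-dipolar cycloaddition of an azide to an alkene.

What height should I look for? The forecaster reasoned that the ester group would make the azide more reactive. It expected the methyl and cyclobutyl groups on C9 to push the barrier back up. The forecaster thought the bending of the azide would cost energy as well. And the energy of the whole step? The forecaster reasoned that trading two pi bonds for two single bonds should release energy. It expected the new ring and the quaternary carbon to temper that release.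

Now I need numbers, so I fix the convention: unless something else is named, an energy here is an electronic energy at ωB97M-V/def2-TZVP on geometries from B3LYP-D3(BJ)/def2-SVP in the gas phase and a barrier is counted from the separated molecules. On that footing, the calculation gives an 18.9 kcal/mol barrier in electronic energy above the separated molecules at ωB97M-V/def2-TZVP//B3LYP-D3(BJ)/def2-SVP in the gas phase. The blind forecast of 20.0 kcal/mol for the barrier in electronic energy above the separated molecules at ωB97M-V/def2-TZVP//B3LYP-D3(BJ)/def2-SVP in the gas phase lies 1.1 kcal/mol over the calculated value and counts as a hit.

I keep the same zero and change the kind of energy, one term at a time. Adding zero-point energy, I get a 19.7 kcal/mol barrier in electronic energy with zero-point energy above the separated molecules at ωB97M-V/def2-TZVP//B3LYP-D3(BJ)/def2-SVP in the gas phase. Enthalpy comes next, with a 19.4 kcal/mol barrier in enthalpy above the separated molecules at ωB97M-V/def2-TZVP//B3LYP-D3(BJ)/def2-SVP in the gas phase.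

The activation term I want next is the one a rate depends on: the height of the saddle point with heat and entropy both weighed in at a given temperature.

Harmonic free energy brings a 31.6 kcal/mol barrier in free energy (harmonic, 1 atm) above the separated molecules at ωB97M-V/def2-TZVP//B3LYP-D3(BJ)/def2-SVP in the gas phase. The low modes are my next choice, and their treatment gives a 33.0 kcal/mol barrier in free energy (low modes after Grimme, 1 atm) above the separated molecules at ωB97M-V/def2-TZVP//B3LYP-D3(BJ)/def2-SVP in the gas phase. The standard state is the last choice, and there I note a 29.7 kcal/mol barrier in free energy (harmonic, 1 M) above the separated molecules at ωB97M-V/def2-TZVP//B3LYP-D3(BJ)/def2-SVP in the gas phase and a 31.1 kcal/mol barrier in free energy (low modes after Grimme, 1 M) above the separated molecules at ωB97M-V/def2-TZVP//B3LYP-D3(BJ)/def2-SVP in the gas phase.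

Where does the count start? So far it starts from the separated molecules. The two partners can also sit together, and that is a zero of its own. From the complex, I find a 23.3 kcal/mol barrier in electronic energy above the complex of the two partners at ωB97M-V/def2-TZVP//B3LYP-D3(BJ)/def2-SVP in the gas phase. The same zero in free energy gives a 24.4 kcal/mol barrier in free energy (low modes after Grimme, 1 atm) above the complex of the two partners at ωB97M-V/def2-TZVP//B3LYP-D3(BJ)/def2-SVP in the gas phase.

Last, I ask where the step leads. The path ends with a reaction energy that comes to -28.3 kcal/mol in electronic energy between the minima at the two ends of the path at ωB97M-V/def2-TZVP//B3LYP-D3(BJ)/def2-SVP in the gas phase. A second level gives a reaction energy that comes to -23.8 kcal/mol in electronic energy between the minima at the two ends of the path at B3LYP-D3(BJ)/def2-SVP in the gas phase. I also note a reaction energy that comes to -32.7 kcal/mol in electronic energy between the separate, relaxed molecules of the two sides at ωB97M-V/def2-TZVP//B3LYP-D3(BJ)/def2-SVP in the gas phase. As for the energy of the whole step, the blind forecast of -22.0 kcal/mol for the reaction energy in electronic energy between the separate, relaxed molecules of the two sides at ωB97M-V/def2-TZVP//B3LYP-D3(BJ)/def2-SVP in the gas phase lies 10.7 kcal/mol over the calculated value.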